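The propanoyl member is `CCC(=O)C[N+:2]([B-:5](F)(F)[CH2:6][CH:9]=[CH2:1])=[CH2:4]>>CCC(=O)C[N:2]([B:5](F)F)[CH2:4][CH2:1][CH:9]=[CH2:6]`, and the ethoxycarbonyl member is `CCOC(=O)C[N+:2]([B-:5](F)(F)[CH2:6][CH:9]=[CH2:1])=[CH2:4]>>CCOC(=O)C[N:2]([B:5](F)F)[CH2:4][CH2:1][CH:9]=[CH2:6]`.

The two reactions drawn here belong to one class: read from left to right, each is a transfer of the allyl group from boron to the imine carbon within the adduct of an allylborane with an imine, over a ring of six, giving an aminoborane.

The single change between the two structures is one group on the methylene carbon bonded to N2: the propanoyl member has a propanoyl group there, the ethoxycarbonyl member an ethoxycarbonyl group. That methylene carbon stands between the group and N2, and neither it nor the group gains or loses a bond in either reaction. The remainder of each reactant is the same. N2, with a formal positive charge, is double-bonded to the terminal carbon C4 and bonded to B5, which has a formal negative charge and carries two fluorine atoms and an allyl group. In that allyl group C6 is bonded to boron, and C9 links C6 to the terminal alkene carbon C1. In both reactions the new bond C1-C4 forms and C6-B5 breaks. C1-C9 drops to a single bond, C9-C6 rises to a double bond, and N2-C4 drops to a single bond. Each product is a neutral aminoborane: B5 keeps its two fluorine atoms and its bond to N2, and N2 bears the unchanged side chain and a butenyl chain that runs from C4 through C1 and C9 to C6, with its double bond between C9 and C6.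

The zero of both barriers is the reactant at its lowest located minimum; one set of geometries, from B3LYP-D3(BJ)/def2-SVP, serves both levels; which barrier is the lower is said only for gaps over 1.0 kcal/mol; the numbers compared are electronic energies in the gas phase. At B3LYP/def2-SVP the calculation gives 13.7 kcal/mol for the propanoyl member and 13.2 kcal/mol for the ethoxycarbonyl member; at 0.5 kcal/mol apart the two are too close to call. At B3LYP-D3(BJ)/def2-SVP one finds a barrier of 11.6 kcal/mol for the propanoyl member and of 10.4 kcal/mol for the ethoxycarbonyl member: the ethoxycarbonyl member has the lower barrier, by 1.2 kcal/mol. Set against B3LYP/def2-SVP, B3LYP-D3(BJ)/def2-SVP moves the propanoyl member's barrier by -2.1 kcal/mol and the ethoxycarbonyl member's by -2.8 kcal/mol; the gap, the ethoxycarbonyl member's barrier less the propanoyl member's, goes from -0.5 kcal/mol to -1.2 kcal/mol: a move of 0.7 kcal/mol. Across 101 counted pairs of 97 reactions in this class, a gap moves by 0.3 kcal/mol in the median where a barrier moves by 1.5 kcal/mol (sizes alone), and by 1.1 kcal/mol or less in eight pairs of ten; 73 of the pairs have a gap that is called at B3LYP/def2-SVP: at B3LYP-D3(BJ)/def2-SVP the order is kept in 64 of these, turned round in none and too close to call in 9; this pair is among those counted. Where a further pair of the class comes in, carry the gap over from B3LYP/def2-SVP to B3LYP-D3(BJ)/def2-SVP unchanged and allow 1.1 kcal/mol, which covers eight cases of ten; a single barrier is another matter: its median move, 1.5 kcal/mol, is at least twice the gap's, 0.3 kcal/mol; the 1.1 kcal/mol comes from the spread of the gaps' moves and says nothing of the error of either level. Here the gap moves by 0.7 kcal/mol, which is within the allowance of 1.1 kcal/mol; and an order that cannot be called at B3LYP/def2-SVP is called at B3LYP-D3(BJ)/def2-SVP: the lower barrier is the ethoxycarbonyl member's.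

How often such an estimate holds was counted on some computed cases of the class; for further cases it may hold less often.

Each member's transition state is a boat; the chair paths are not compared here.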